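The reactant end of the path holds an amine borane and a ketone, and the step as drawn runs `[BH3-:7][NH3+:9].Fc1cccc([C:1](C(F)(F)F)=[O:6])c1>>[BH2:7][NH2:9].Fc1cccc([C@H:1](C(F)(F)F)[OH:6])c1`. As drawn, from left to right, this step is a transfer of two hydrogens from an amine borane to a carbonyl group. In `[BH3-:7][NH3+:9]`, B7 and N9 are bonded to each other; B7 carries a formal negative charge and N9 a formal positive charge. Of the three hydrogens on B7 only H7 moves, and of the three on N9 only H9. In `[O:6]=[C:1](c1cccc(F)c1)C(F)(F)F`, C1 carries the trifluoromethyl group and a benzene ring with one fluorine, and C1 is doubly bonded to O6. In `[OH:6][C@H:1](c1cccc(F)c1)C(F)(F)F`, C1 carries the former H7 and O6 carries the former H9. B7 and N9 remain bonded in `[BH2:7][NH2:9]`, and each of them carries two hydrogens there. Two bonds break, B7-H7 and H9-N9, and two form, H7-C1 and H9-O6. C1-O6 drops to a single bond. Both moving hydrogens leave the amine borane and both arrive at the carbonyl group of the ketone.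

Energies are given in electronic energy at B3LYP-D3(BJ)/def2-SVP in the gas phase, unless something else is named, and a barrier is counted from the complex of the two partners. Bond orders are Wiberg bond orders in the IAO basis. The atoms to look at are H7 and H9, each with its old and its new partner. At 1% of the stretch of the path in which the bonds change the electronic energy at B3LYP-D3(BJ)/def2-SVP in the gas phase is 3.4 kcal/mol above the complex of the two partners, with H9-O6 at 1.77 Å (bond order 0.08), H7-C1 at 2.06 Å (0.06), H9-N9 at 1.04 Å (0.82), B7-H7 at 1.23 Å (0.88).

Where on the path does the transition state lie? The transition state lies at 43% of the stretch of the path in which the bonds change. This transition state carries a barrier in electronic energy above the complex of the two partners at B3LYP-D3(BJ)/def2-SVP in the gas phase that comes to 7.1 kcal/mol. Beside it stands a barrier in electronic energy above the complex of the two partners at ωB97M-V/def2-TZVP//B3LYP-D3(BJ)/def2-SVP in the gas phase that comes to 10.1 kcal/mol. How far have the four bonds come at that saddle point? The four forming and breaking bonds have made 34% of their change in bond order at the transition state, on average: by that measure (under 40% early, over 60% late) it is early; where it lies on the way, in per cent of the stretch, is another measure.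

How do the two bonds at H9 stand against each other there? At the transition state, H9-O6 and H9-N9 are about equally far along. How does B7-H7 stand against these two? At the transition state, H9-O6 is less advanced than B7-H7, and at the transition state, H9-N9 is less advanced than B7-H7. And how does H7-C1 stand against H9-N9? At the transition state, H7-C1 is further along than H9-N9.

Do H9-O6 and H9-N9 change together or one after the other? Along the path H9-O6 and H9-N9 change together. And where along the stretch do the two bonds at H7 reach their midpoints? B7-H7 is half changed at 45% of the stretch of the path in which the bonds change, and H7-C1 is half changed at 46% of that stretch. Along the path the bonds change in one stage.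

H7 and H9 are again the atoms to look at, now on the product side of the transition state. At 74% of the stretch of the path in which the bonds change the electronic energy at B3LYP-D3(BJ)/def2-SVP in the gas phase is 9.2 kcal/mol below the complex of the two partners, with H9-O6 at 0.99 Å (bond order 0.74), H7-C1 at 1.12 Å (0.79), H9-N9 at 1.70 Å (0.13), B7-H7 at 1.68 Å (0.12). The point at 74% of that stretch is not the path's end: its energy stands 12.0 kcal/mol above the minimum at the product end of the path. The step has a -21.2 kcal/mol reaction energy in electronic energy between the minima at the two ends of the path at B3LYP-D3(BJ)/def2-SVP in the gas phase.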